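The dipole `[CH:7]#[N+:5][O-:8]` is a chain of three heavy atoms: C7 carries one hydrogen, N5 the formal positive charge, O8 the negative one. Its partner `[CH2:6]=[C:2](COC)C(=O)OC` has a double bond between C2 and C6. C2 bears a methyl ester group and a methoxymethyl group; C6 is a plain methylene end.

Which bonds must change? C7-C2 forms and O8-C6 forms, and a five-membered ring results in `COC[C@:2]1(C(=O)OC)[CH:7]=[N:5][O:8][CH2:6]1`. C7-N5 drops to a double bond, and C2-C6 drops to a single bond. C2 ends with four carbon neighbours. At the saddle point the reacting atoms form a ring of five atoms, with the ester carbonyl group s-trans to the C2-C6 double bond.

How high would one put the climb from the structures alone? The forecaster reasoned that the ester group should draw electron density out of the alkene. It mistook the carbon end of the dipole for the more nucleophilic one, which in a nitrile oxide is the oxygen, and thought that the carbon end would seek the ester-bearing carbon. The forecaster expected a price for approaching a carbon that already bears two substituents. The barrier should therefore lie somewhat above that of an unsubstituted olefin. For the reaction energy, the forecaster reasoned that two pi components would be traded for two sigma bonds. It expected the lost ester conjugation and the quaternary centre to take something back from that gain.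

A convention is needed now: unless something else is named, an energy here is an electronic energy at ωB97M-V/def2-TZVP on geometries from B3LYP-D3(BJ)/def2-SVP in the gas phase, and a barrier is counted from the separated molecules. For the saddle point the calculation finds a 14.4 kcal/mol barrier in electronic energy above the separated molecules at ωB97M-V/def2-TZVP//B3LYP-D3(BJ)/def2-SVP in the gas phase. The blind forecast of 13.5 kcal/mol for the barrier in electronic energy above the separated molecules at ωB97M-V/def2-TZVP//B3LYP-D3(BJ)/def2-SVP in the gas phase was 0.9 kcal/mol too low, which counts as a hit. On the energy of the whole step, the blind forecast of -41.0 kcal/mol for the reaction energy in electronic energy between the separate, relaxed molecules of the two sides at ωB97M-V/def2-TZVP//B3LYP-D3(BJ)/def2-SVP in the gas phase was 5.3 kcal/mol too high.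

What does the kind of energy do to this number? Zero-point energy is the vibrational energy that a molecule keeps even in its lowest state. With it included comes a 16.0 kcal/mol barrier in electronic energy with zero-point energy above the separated molecules at ωB97M-V/def2-TZVP//B3LYP-D3(BJ)/def2-SVP in the gas phase. The next kind yields a 14.9 kcal/mol barrier in enthalpy above the separated molecules at ωB97M-V/def2-TZVP//B3LYP-D3(BJ)/def2-SVP in the gas phase. Then follows a 27.4 kcal/mol barrier in free energy (harmonic, 1 atm) above the separated molecules at ωB97M-V/def2-TZVP//B3LYP-D3(BJ)/def2-SVP in the gas phase. Treating the low modes differently leads to a 27.7 kcal/mol barrier in free energy (low modes after Grimme, 1 atm) above the separated molecules at ωB97M-V/def2-TZVP//B3LYP-D3(BJ)/def2-SVP in the gas phase. The other standard state brings a 25.5 kcal/mol barrier in free energy (harmonic, 1 M) above the separated molecules at ωB97M-V/def2-TZVP//B3LYP-D3(BJ)/def2-SVP in the gas phase.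

What do other levels make of the same geometries? On the geometries optimised at B3LYP-D3(BJ)/def2-SVP, the saddle point's and those of the minima on both sides, the barrier in electronic energy above the separated molecules in the gas phase comes to 10.4 kcal/mol at B3LYP-D3(BJ)/def2-SVP, 17.1 kcal/mol at M06-2X/def2-TZVP, 10.5 kcal/mol at PBE0-D3(BJ)/def2-SVP, 13.9 kcal/mol at ωB97X-D/def2-SVP and 14.4 kcal/mol at ωB97M-V/def2-TZVP. Against the geometry's own level, in electronic energy in the gas phase, the change from B3LYP-D3(BJ)/def2-SVP to M06-2X/def2-TZVP//B3LYP-D3(BJ)/def2-SVP raises the barrier, counted from the separated molecules, by 6.7 kcal/mol. Likewise, in electronic energy in the gas phase, the change from B3LYP-D3(BJ)/def2-SVP to ωB97X-D/def2-SVP//B3LYP-D3(BJ)/def2-SVP raises the barrier, counted from the separated molecules, by 3.5 kcal/mol. For the remaining functional, in electronic energy in the gas phase, the change from B3LYP-D3(BJ)/def2-SVP to PBE0-D3(BJ)/def2-SVP//B3LYP-D3(BJ)/def2-SVP moves the barrier, counted from the separated molecules, by 0.1 kcal/mol, which counts as about the same.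

What does a continuum around the molecules do? Going from the gas phase to a conductor-like polarizable continuum model of acetonitrile at B3LYP-D3(BJ)/def2-SVP, in electronic energy, raises the barrier, counted from the separated molecules, by 1.4 kcal/mol. With the second model of that solvent, going from the gas phase to the SMD (solvation model based on density) continuum model of acetonitrile at B3LYP-D3(BJ)/def2-SVP, in electronic energy, moves the barrier, counted from the separated molecules, by 0.4 kcal/mol, which counts as about the same. Going from the gas phase to a conductor-like polarizable continuum model of toluene at B3LYP-D3(BJ)/def2-SVP, in electronic energy, moves the barrier, counted from the separated molecules, by 0.7 kcal/mol, which counts as about the same. Finally, going from the gas phase to the SMD (solvation model based on density) continuum model of toluene at B3LYP-D3(BJ)/def2-SVP, in electronic energy, moves the barrier, counted from the separated molecules, by 0.5 kcal/mol, which counts as about the same.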